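Which groups sit on or next to the reacting atoms of `O=[C:7]=[CH2:1].CS[C:6]#[C:5]C>>CS[C:6]1=[C:5](C)[CH2:1][C:7]1=O`? The step drawn here, read from left to right, is a [2+2] cycloaddition of a ketene with an alkyne to a cyclobutenone. In the ketene `[CH2:1]=[C:7]=O`, C1 is a methylene end bearing two hydrogens, and C7 carries the oxygen. In the alkyne `C[C:5]#[C:6]SC`, C5 bears a methyl group and C6 a methylthio group, with its sulfur bonded directly to C6.

Which bonds change between these atoms? Two bonds form: C1-C5, joining the methylene end to the methyl-bearing alkyne carbon, and C7-C6, joining the oxygen-bearing ketene carbon to the sulfur-bearing alkyne carbon. C1-C7 drops to a single bond, and C6-C5 drops to a double bond.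

What does the product look like? The product `CS[C:6]1=[C:5](C)[CH2:1][C:7]1=O` has a four-membered ring running C1, C5, C6, C7. C7 is its carbonyl carbon, bonded to the ring methylene C1 and to C6.

Every barrier here is an electronic energy at B3LYP-D3(BJ)/def2-SVP; the zero of every barrier is the separated molecules; every structure stays as optimised in the gas phase; a solvent model changes the energy alone. The barrier of this step is 19.1 kcal/mol in the gas phase, 17.5 kcal/mol in a conductor-like polarizable continuum model of acetonitrile: a change of -1.6 kcal/mol. In the class as counted, 80 steps, the same change of medium shifts the barrier by -1.7 kcal/mol in the median, and by -3.2 kcal/mol to -0.4 kcal/mol in eight of ten; this step is one of the counted; it lies within that span. Should a further step of the class come up, to get the barrier in the conductor-like model of acetonitrile, take 1.7 kcal/mol off the one in the gas phase, plus or minus 1.5 kcal/mol, the farthest that the span runs from its median; the margin tells how well the one medium's barrier can stand in for the other's, nothing on the continuum model's accuracy; more than half of the median shift is margin here (1.5 kcal/mol of 1.7 kcal/mol): the direction carries to a further step, the size much less so. Carried out on this step, the rule gives 19.1 kcal/mol less 1.7 kcal/mol, that is 17.4 kcal/mol; the calculation in the conductor-like model of acetonitrile gives 17.5 kcal/mol; the two lie 0.1 kcal/mol apart, inside the margin; with nothing taken off the gap would be 1.6 kcal/mol.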